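`F/[CH:3]=[CH:9]/[CH:5]=[CH2:2].N#C/[CH:4]=[CH:7]/Cl`

Take a pencil and start with the bonds that have to change. Two bonds form, C2-C4 and C3-C7, and they join the two molecules. No bond breaks outright; the rest is a shift of order. C4-C7 drops to a single bond. C2-C5 and C9-C3 drop to single bonds too, while C5-C9 rises to a double bond. Here is the whole change for the fluoro member: `F/[CH:3]=[CH:9]/[CH:5]=[CH2:2].N#C/[CH:4]=[CH:7]/Cl>>N#C[C@@H:4]1[CH2:2][CH:5]=[CH:9][C@@H:3](F)[C@H:7]1Cl`. Now walk around the reacting atoms: C2, C5, C9, C3, C7, C4. In every member of this series they form a ring of six atoms at the transition state.

What stays the same? One partner does, `N#C/[CH:4]=[CH:7]/Cl`, in which C4 carries the cyano group and C7 carries a chlorine atom. The other partner is a chain of four carbons running from C2 through C5 and C9 to C3.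

What differs from member to member? Only the group on C3. Look at where that puts it: directly on a reacting atom, on one of the two carbons that take up a new bond. C2, at the opposite end of the chain, stays a plain methylene end. In each drawn product the varied group stands on the ring carbon joined to C7, the carbon that bears the chlorine atom.

You can sort the ten members by the atom that ties the group to C3. Three members tie through a halogen: fluoro, chloro and bromo, drawn as `C=C/C=C/F`, `C=C/C=C/Cl` and `C=C/C=C/Br`. Two tie through oxygen: methoxy, `C=C/C=C/OC`, and acetoxy, `C=C/C=C/OC(C)=O`. The other five tie through carbon. These are methyl, `C=C/C=C/C`, methoxymethyl, `C=C/C=C/COC`, and trifluoromethyl, `C=C/C=C/C(F)(F)F`, along with two ring groups: cyclopropyl, `C=C/C=C/C1CC1`, and 2-furyl, `C=C/C=C/c1ccco1`.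

That leaves two questions for you. How high is the barrier for each member? And which quantity at the transition state goes along with it?

Before any number, here is the convention: barriers are counted from the separated molecules; unless something else is named they are given in electronic energy, in the gas phase, at ωB97M-V/def2-TZVP//B3LYP-D3(BJ)/def2-SVP. Begin with a halogen member and a carbon-tied member: in the calculation, the barrier in electronic energy above the separated molecules at ωB97M-V/def2-TZVP//B3LYP-D3(BJ)/def2-SVP in the gas phase for the fluoro member, 20.1 kcal/mol, is higher than that for the methoxymethyl member, 18.5 kcal/mol. Now set the cyclopropyl member beside the chloro member: the barrier in electronic energy above the separated molecules at ωB97M-V/def2-TZVP//B3LYP-D3(BJ)/def2-SVP in the gas phase for the cyclopropyl member, 18.6 kcal/mol, is lower than that for the chloro member, 20.1 kcal/mol. Next come the bromo and acetoxy members, and here the barrier in electronic energy above the separated molecules at ωB97M-V/def2-TZVP//B3LYP-D3(BJ)/def2-SVP in the gas phase for the bromo member, 20.0 kcal/mol, is higher than that for the acetoxy member, 18.9 kcal/mol. Then put an oxygen-tied member beside a carbon-tied one: the barrier in electronic energy above the separated molecules at ωB97M-V/def2-TZVP//B3LYP-D3(BJ)/def2-SVP in the gas phase for the methoxy member, 20.7 kcal/mol, is higher than that for the methyl member, 19.4 kcal/mol. Two members remain, both tied through carbon, and the barrier in electronic energy above the separated molecules at ωB97M-V/def2-TZVP//B3LYP-D3(BJ)/def2-SVP in the gas phase for the 2-furyl member, 20.0 kcal/mol, and that for the trifluoromethyl member, 20.7 kcal/mol, are about the same. How wide is the whole series? You get a range of 2.2 kcal/mol between the lowest and the highest value of the barrier in electronic energy above the separated molecules at ωB97M-V/def2-TZVP//B3LYP-D3(BJ)/def2-SVP in the gas phase in the series. Beside it stands a range of 2.7 kcal/mol between the lowest and the highest value of the barrier in electronic energy above the separated molecules at B3LYP-D3(BJ)/def2-SVP in the gas phase in the series.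

Now go to the saddle point itself, and settle one convention for talking about how far a bond has come: the bond orders are of Wiberg's kind, in the IAO basis, at B3LYP-D3(BJ)/def2-SVP. Where do these saddle points lie along the path? The transition state is early in all ten members.

Take the 2-furyl member and look at its two new bonds side by side: C2-C4 has made 38% of its change in bond order at the transition state of the 2-furyl member, and C3-C7 has made 35% of its change in bond order. Read as a pair, at the transition state of the 2-furyl member, C2-C4 and C3-C7 are about equally far along. What about the methoxy member? Here C2-C4 has made 38% of its change in bond order at the transition state of the methoxy member, and C3-C7 has made 37% of its change in bond order. For this pair, C2-C4 and C3-C7 are about equally far along at the transition state of the methoxy member. Now put methoxymethyl on C3: C2-C4 has made 33% of its change in bond order at the transition state of the methoxymethyl member, and C3-C7 has made 41% of its change in bond order. Among the halogen members, at the transition state of the chloro member, C3-C7 and C2-C4 are about equally far along, and C3-C7 and C2-C4 are about equally far along at the transition state of the bromo member. The ester group gives one more such pair: at the transition state of the acetoxy member, C3-C7 and C2-C4 are about equally far along.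

Lengths can be read straight from the optimised structures. On the C3 side, the methoxymethyl member has a C3-C7 distance of 2.14 Å at the transition state of the methoxymethyl member, and the 2-furyl member has a C3-C7 distance of 2.24 Å at the transition state of the 2-furyl member. Now cross to the methylene end and take C2-C4 across all ten members: in rising order of the length of C2-C4 at the transition state: the 2-furyl member, 2.22 Å, and the methoxy member, 2.22 Å, about the same; the acetoxy member, 2.29 Å, and the bromo member, 2.30 Å, and the chloro member, 2.31 Å, and the cyclopropyl member, 2.31 Å, and the trifluoromethyl member, 2.31 Å, about the same; the fluoro member, 2.35 Å, and the methoxymethyl member, 2.35 Å, and the methyl member, 2.36 Å, about the same. Does this distance go along with the barrier?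

Among the ten members, in eleven of the thirteen pairs that differ in both, the lower barrier in electronic energy above the separated molecules at ωB97M-V/def2-TZVP//B3LYP-D3(BJ)/def2-SVP in the gas phase goes with the longer C2-C4 distance at the transition state, in the other two with the shorter; in seven further pairs the barrier differs though that distance does not.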